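Two bonds have to be made in `C[C:8]#[N+:6][CH2-:5].COC(OC)[C:9](C)=[CH2:7]>>COC(OC)[C@@:9]1(C)[CH2:5][N:6]=[C:8](C)[CH2:7]1`: C8-C7 and C5-C9. Nothing has to be broken outright. I read the ends of each molecule. C5 is the methylene end of the left-hand molecule, and it is bonded to N6. C8 stands on the other side of N6 and carries a methyl group. In the right-hand molecule, C7 is the terminal methylene. C9 carries a methyl group and the carbon with two methoxy groups. So C8 meets C7, and C5 meets C9. C7-C9 drops to a single bond, and N6-C8 drops from a triple to a double bond. The product `COC(OC)[C@@:9]1(C)[CH2:5][N:6]=[C:8](C)[CH2:7]1` has a five-membered ring of C5, N6, C8, C7 and C9. As drawn, from left to right, this step is a 1,3-dipolar cycloaddition of a nitrile ylide to an alkene.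

Now I turn to the energies. The saddle point and the minima on both sides were optimised at B3LYP-D3(BJ)/def2-SVP. Every other level here is a single point on those geometries. The level is B3LYP-D3(BJ)/def2-SVP in the gas phase, the energies are given in electronic energy and a barrier is counted from the separated molecules, unless something else is named. I write down what is open. How high is this saddle point? What does another functional do to that number? What does another basis set do to it? What happens to the reaction energy from level to level? I take the shifts, then the barriers, then the reaction energies.

I begin with one change to the geometry's own level: going from B3LYP-D3(BJ)/def2-SVP to B3LYP/def2-SVP//B3LYP-D3(BJ)/def2-SVP, in electronic energy in the gas phase, raises the barrier, counted from the separated molecules, by 7.8 kcal/mol. Now I change the basis set alone: going from B3LYP-D3(BJ)/def2-SVP to B3LYP-D3(BJ)/def2-TZVP//B3LYP-D3(BJ)/def2-SVP, in electronic energy in the gas phase, raises the barrier, counted from the separated molecules, by 2.1 kcal/mol. Next, functional and basis set change at once: going from B3LYP-D3(BJ)/def2-SVP to M06-2X/def2-TZVP//B3LYP-D3(BJ)/def2-SVP, in electronic energy in the gas phase, raises the barrier, counted from the separated molecules, by 3.4 kcal/mol. Then I change the functional alone: going from B3LYP-D3(BJ)/def2-SVP to PBE0-D3(BJ)/def2-SVP//B3LYP-D3(BJ)/def2-SVP, in electronic energy in the gas phase, moves the barrier, counted from the separated molecules, by 0.7 kcal/mol: the two values count as about the same. Once more, functional and basis set both change: going from B3LYP-D3(BJ)/def2-SVP to ωB97X-D/def2-TZVP//B3LYP-D3(BJ)/def2-SVP, in electronic energy in the gas phase, raises the barrier, counted from the separated molecules, by 4.2 kcal/mol.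

So how high is the barrier at each of these levels? Level after level on the same structures (the saddle point and the minima on both sides, from B3LYP-D3(BJ)/def2-SVP), the barrier in electronic energy above the separated molecules in the gas phase reads 3.4 kcal/mol at B3LYP-D3(BJ)/def2-SVP, 11.2 kcal/mol at B3LYP/def2-SVP, 5.5 kcal/mol at B3LYP-D3(BJ)/def2-TZVP, 6.8 kcal/mol at M06-2X/def2-TZVP, 2.7 kcal/mol at PBE0-D3(BJ)/def2-SVP and 7.6 kcal/mol at ωB97X-D/def2-TZVP.

What about the two ends of the step? I keep the same order. The calculation gives a -71.4 kcal/mol reaction energy at B3LYP-D3(BJ)/def2-SVP in the gas phase, in electronic energy, between the separate, relaxed molecules of the two sides. Next comes a -63.0 kcal/mol reaction energy at B3LYP/def2-SVP//B3LYP-D3(BJ)/def2-SVP in the gas phase, in electronic energy, between the separate, relaxed molecules of the two sides. Then I have a -66.1 kcal/mol reaction energy at B3LYP-D3(BJ)/def2-TZVP//B3LYP-D3(BJ)/def2-SVP in the gas phase, in electronic energy, between the separate, relaxed molecules of the two sides. I write down a -74.2 kcal/mol reaction energy at M06-2X/def2-TZVP//B3LYP-D3(BJ)/def2-SVP in the gas phase, in electronic energy, between the separate, relaxed molecules of the two sides. Then comes a -81.6 kcal/mol reaction energy at PBE0-D3(BJ)/def2-SVP//B3LYP-D3(BJ)/def2-SVP in the gas phase, in electronic energy, between the separate, relaxed molecules of the two sides. I end on a -76.4 kcal/mol reaction energy at ωB97X-D/def2-TZVP//B3LYP-D3(BJ)/def2-SVP in the gas phase, in electronic energy, between the separate, relaxed molecules of the two sides.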